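Start with what sits where on the drawing. In `COC(=O)[c:9]1[n:4][n:5][cH:11][n:7][n:2]1` the ring holds four nitrogens and two carbons: C9 carries the ester group, and C11, across the ring from it, carries a hydrogen. In `CN(C)C(=O)[C:10]#[CH:3]` the triple bond has the dimethylamide group on C10 and a hydrogen on C3. The whole step reads `COC(=O)[c:9]1[n:4][n:5][cH:11][n:7][n:2]1.CN(C)C(=O)[C:10]#[CH:3]>>COC(=O)[C@@:9]12[N:4]=[N:5][C@@H:11]([N:7]=[N:2]1)[CH:3]=[C:10]2C(=O)N(C)C`. As drawn, from left to right, this step is a Diels-Alder reaction of an azine with an alkyne.

Two new bonds form, C9-C10 and C11-C3, so the ester-bearing carbon meets the amide-bearing carbon and the two hydrogen-bearing carbons meet each other. That bridges the ring across C9 and C11. In the drawn product N2-N7 and N4-N5 rise to double bonds, and C10-C3 is drawn double.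

The forecaster reasoned that both new bonds would close in a single event through one transition state. It argued that the ester group should make the ring a stronger acceptor. It thought the amide group would make the alkyne a poor donor. The forecaster concluded that the electronic match would be mediocre and the barrier still accessible. It reasoned that C11-C3 would change before C9-C10 because the two substituted carbons would be harder to bring together. The forecaster judged that the transition state would be central on the whole.

Now to the calculation. By bond order is meant the Wiberg bond order in the IAO basis, by charge the IAO charge. The setting, unless another is named: electronic energy, B3LYP-D3(BJ)/def2-SVP, the gas phase, with a barrier measured from the complex of the two partners.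

The bonds to watch along the path are C9-C10 and C11-C3. At 4% of the stretch of the path in which the bonds change, the electronic energy at B3LYP-D3(BJ)/def2-SVP in the gas phase is 9.1 kcal/mol above the complex of the two partners, with C9-C10 at 2.70 Å (bond order 0.05), C11-C3 at 2.50 Å (0.08).

Where does the transition state lie on this path? The transition state lies at 39% of the stretch of the path in which the bonds change. The blind forecast that the transition state would be central does not hold: the two forming bonds have made 31% of their change in bond order at the transition state, on average: by that measure (under 40% early, over 60% late) it is early; where it lies on the way, in per cent of the stretch, is another measure.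

How high is the climb to it? The calculation gives a 21.3 kcal/mol barrier in electronic energy above the complex of the two partners at ωB97M-V/def2-TZVP//B3LYP-D3(BJ)/def2-SVP in the gas phase. On the geometry's own footing it comes to an 18.4 kcal/mol barrier in electronic energy above the complex of the two partners at B3LYP-D3(BJ)/def2-SVP in the gas phase. For the barrier, the blind forecast of 20.0 kcal/mol for the barrier in electronic energy above the complex of the two partners at B3LYP-D3(BJ)/def2-SVP in the gas phase lies 1.6 kcal/mol over the calculated value and counts as a hit. On the form of the path, the blind forecast that the path would run in one stage holds: the path runs in one stage.

Do C9-C10 and C11-C3 change together or one after the other? C9-C10 has made half of its change by 62% of the stretch of the path in which the bonds change, and C11-C3 has made half of its change by 46% of that stretch. As to the sequence, the blind forecast that C11-C3 would change before C9-C10 along the path has the numbers leaning for it: they put C11-C3 ahead, though not by enough on every measure for a firm call.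

Now look again at C9-C10 and C11-C3. At 77% of the stretch of the path in which the bonds change, the electronic energy at B3LYP-D3(BJ)/def2-SVP in the gas phase is 4.6 kcal/mol below the complex of the two partners, with C9-C10 at 1.93 Å (bond order 0.69), C11-C3 at 1.59 Å (0.91). At 77% of that stretch the path is not yet at its end: the energy there lies 27.1 kcal/mol above the minimum at the product end of the path. The calculation gives a reaction energy of -31.7 kcal/mol in electronic energy between the minima at the two ends of the path at B3LYP-D3(BJ)/def2-SVP in the gas phase.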